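`[CuH:1]<-1(<-[C]2N(c3c(C)cccc3C)C=CN2c2c(C)cccc2C)<-[CH2:2]=[CH:3]1Cc1ccc(c(OC)c1)OC(=O)c1ccncc1`

The organic partner is a terminal alkene, C2-C3, held side-on by Cu1, and C3 carries a benzyl group whose ring bears a methoxy group and a pyridinecarboxylate ester. The step reads: `[CuH:1]<-1(<-[C]2N(c3c(C)cccc3C)C=CN2c2c(C)cccc2C)<-[CH2:2]=[CH:3]1Cc1ccc(c(OC)c1)OC(=O)c1ccncc1>>[Cu:1]([CH2:2][CH2:3]Cc1cc(OC)c(cc1)OC(c1ccncc1)=O)<-[C]1N(C=CN1c1c(C)cccc1C)c1c(cccc1C)C`. The change drawn is an insertion of an alkene into a copper-hydrogen bond that leaves copper on the end carbon. At the start Cu1 carries a dixylyl imidazolylidene carbene. The same metal also carries the hydrogen H1, the atom that travels. Which bonds change as it goes? As the drawing has it, C3-H1 forms, and Cu1-H1 and Cu1-C3 break. In the drawn product the carbene remains on Cu1, and the benzyl group, ester included, sits unchanged on C3.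

The drawing leaves several matters open. Can the alkene add the opposite way round? The direction of addition was set by the drawing and not found by the calculation, and the direction with Cu1 on C3 is not told here. Might the pyridine ring or the ester carbonyl react in place of the alkene? No other reactive group of the molecule was tried. Which spin state applies? All three points were computed with paired spins, as a singlet. How were the shapes and energies obtained? Energies and coordinates were taken from OrbMol v2, a neural network potential; it was trained to reproduce ωB97M-V/def2-TZVPD, and a small network, taught at that level on copper hydride insertions that leave copper on the inner carbon and on like steps at other metals, but on none that leave copper on the end carbon, corrected both geometries and energies.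

Now the shape along the path. How far does H1 move away from the metal on the way up? In the reactant form Cu1-H1 is 1.57 Å, at the saddle point 1.62 Å. How near has it come to C3 in the transition structure? C3-H1 is 1.60 Å at the saddle. Does Cu1 keep its hold on C3 meanwhile? In the reactant form Cu1-C3 is 2.04 Å, at the transition state 2.03 Å. What happens to the bond between C2 and C3 as the hydrogen arrives? C3-C2 is 1.38 Å in the reactant form and 1.44 Å at the saddle. What of the geometry after the saddle point? No bond lengths are given for the end, as too few were checked.

Last come the energies. The scale is gas-phase electronic energy, from the starting minimum. The forward step requires a climb of 15.6 kcal/mol to the saddle point. The path was traced from a single starting conformer. Counted from the start, the final form is 20.1 kcal/mol lower. The product form then faces 35.7 kcal/mol for the reverse step. Zero-point energy is not part of the electronic energies, and a hydrogen moves in this step.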